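The step as drawn is `C[C:1](=[CH2:9])[O:4][CH2:2]/[CH:5]=[CH:8]/c1cccc(F)c1>>C[C:1]([CH2:9][C@@H:8](c1cccc(F)c1)[CH:5]=[CH2:2])=[O:4]`. What sits on the reacting atoms? C1 carries a methyl group and O4, and it is doubly bonded to the bare methylene end C9. O4 leads to the methylene C2, C5 carries one hydrogen, and C8 bears a phenyl ring with a fluorine on it.

Which bonds change? The C9-C8 bond forms and the O4-C2 bond breaks. C1-O4 rises to a double bond, and so does C2-C5. C9-C1 drops to a single bond, and so does C5-C8. The reacting atoms form a ring of six atoms at the transition state, and its shape is a boat.

The step drawn here, read from left to right, is a Claisen-type [3,3]-sigmatropic rearrangement of an allyl vinyl or allyl aryl ether, sulfide or amine.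

How high should the barrier be? The forecaster reasoned that the forming and breaking bonds would be eclipsed in a boat, so that a boat should sit above a chair. The methyl group on C1 should donate electron density and trim the barrier. The aryl group on C8 should stabilise the radical or cationic character developing there. That should partly make up for the conjugation lost at C8. The forecaster judged that a boat would spare the aryl group any large extra penalty.

And the energy of the whole step? The forecaster reasoned that exchanging a carbon-carbon double bond and a carbon-oxygen single bond for a carbonyl and a carbon-carbon single bond would release energy. Losing the conjugation between the aryl ring and the C5-C8 double bond should give some of that back. The forecaster concluded that the step should still be clearly exothermic.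

What does the calculation say of the barrier? Energies are given in electronic energy at ωB97M-V/def2-TZVP//B3LYP-D3(BJ)/def2-SVP in the gas phase and a barrier is counted from the reactant at its lowest located minimum, unless something else is named. The climb to the saddle point comes out as a 35.7 kcal/mol barrier at ωB97M-V/def2-TZVP//B3LYP-D3(BJ)/def2-SVP in the gas phase, in electronic energy, above the reactant at its lowest located minimum. The blind forecast of 31.0 kcal/mol for the barrier in electronic energy above the reactant at its lowest located minimum at ωB97M-V/def2-TZVP//B3LYP-D3(BJ)/def2-SVP in the gas phase proved 4.7 kcal/mol too low.

Does the kind of energy matter? Zero-point energy is the vibrational energy that a molecule keeps even in its lowest vibrational state. With that term included, the step shows a 34.0 kcal/mol barrier at ωB97M-V/def2-TZVP//B3LYP-D3(BJ)/def2-SVP in the gas phase, in electronic energy with zero-point energy, above the reactant at its lowest located minimum. Enthalpy brings a 33.7 kcal/mol barrier at ωB97M-V/def2-TZVP//B3LYP-D3(BJ)/def2-SVP in the gas phase, in enthalpy, above the reactant at its lowest located minimum. Harmonic free energy brings a 35.0 kcal/mol barrier at ωB97M-V/def2-TZVP//B3LYP-D3(BJ)/def2-SVP in the gas phase, in free energy (harmonic, 1 atm), above the reactant at its lowest located minimum. The treatment of the low modes gives a 34.7 kcal/mol barrier at ωB97M-V/def2-TZVP//B3LYP-D3(BJ)/def2-SVP in the gas phase, in free energy (low modes after Grimme, 1 atm), above the reactant at its lowest located minimum. The other standard state gives a 35.0 kcal/mol barrier at ωB97M-V/def2-TZVP//B3LYP-D3(BJ)/def2-SVP in the gas phase, in free energy (harmonic, 1 M), above the reactant at its lowest located minimum in the harmonic treatment. With the low modes treated, it gives a 34.7 kcal/mol barrier at ωB97M-V/def2-TZVP//B3LYP-D3(BJ)/def2-SVP in the gas phase, in free energy (low modes after Grimme, 1 M), above the reactant at its lowest located minimum.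

What do other levels give? On the geometries optimised at B3LYP-D3(BJ)/def2-SVP, the saddle point's and those of the minima on both sides, the barrier in electronic energy above the reactant at its lowest located minimum in the gas phase comes to 29.5 kcal/mol at B3LYP-D3(BJ)/def2-SVP, 27.5 kcal/mol at B3LYP-D3(BJ)/def2-TZVP, 37.5 kcal/mol at M06-2X/def2-TZVP and 35.7 kcal/mol at ωB97M-V/def2-TZVP. With B3LYP-D3(BJ)/def2-SVP as the reference, B3LYP-D3(BJ)/def2-TZVP//B3LYP-D3(BJ)/def2-SVP gives a barrier, counted from the reactant at its lowest located minimum, that is 2.0 kcal/mol lower, in electronic energy in the gas phase. With B3LYP-D3(BJ)/def2-SVP as the reference, M06-2X/def2-TZVP//B3LYP-D3(BJ)/def2-SVP gives a barrier, counted from the reactant at its lowest located minimum, that is 8.0 kcal/mol higher, in electronic energy in the gas phase.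

What does a continuum solvent do? For acetonitrile, going from the gas phase to a conductor-like polarizable continuum model of acetonitrile at B3LYP-D3(BJ)/def2-SVP, in electronic energy, lowers the barrier, counted from the reactant at its lowest located minimum, by 1.7 kcal/mol. With the second model, going from the gas phase to the SMD (solvation model based on density) continuum model of acetonitrile at B3LYP-D3(BJ)/def2-SVP, in electronic energy, moves the barrier, counted from the reactant at its lowest located minimum, by 0.8 kcal/mol: the two values count as about the same. For toluene, going from the gas phase to a conductor-like polarizable continuum model of toluene at B3LYP-D3(BJ)/def2-SVP, in electronic energy, moves the barrier, counted from the reactant at its lowest located minimum, by 0.9 kcal/mol: the two values count as about the same. With the second model, going from the gas phase to the SMD (solvation model based on density) continuum model of toluene at B3LYP-D3(BJ)/def2-SVP, in electronic energy, moves the barrier, counted from the reactant at its lowest located minimum, by 0.2 kcal/mol: the two values count as about the same.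

Where does the step lead? The path ends with a reaction energy of -15.8 kcal/mol at ωB97M-V/def2-TZVP//B3LYP-D3(BJ)/def2-SVP in the gas phase, in electronic energy, between the minima at the two ends of the path. It also shows a reaction energy of -14.3 kcal/mol at B3LYP-D3(BJ)/def2-SVP in the gas phase, in electronic energy, between the minima at the two ends of the path. The step has a reaction energy of -17.2 kcal/mol at ωB97M-V/def2-TZVP//B3LYP-D3(BJ)/def2-SVP in the gas phase, in electronic energy, between the reactant and the product, each at its lowest located minimum. The blind forecast of -16.0 kcal/mol for the reaction energy in electronic energy between the reactant and the product, each at its lowest located minimum at ωB97M-V/def2-TZVP//B3LYP-D3(BJ)/def2-SVP in the gas phase proved 1.2 kcal/mol too high, which counts as a hit.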